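Question: for the step `C=C(c1ccc(Cl)cc1)/[CH:8]=[CH:5]\[CH:4]=[CH:9]/[CH3:1]>>C=C(c1ccc(Cl)cc1)[CH2:8]/[CH:5]=[CH:4]\[CH:9]=[CH2:1]`, what does a change of level of theory do to the barrier and to the reaction energy on one set of geometries?

C1 is the methyl carbon at one end of an open carbon chain, and it carries H1. It is bonded to C9. At the other end of the chain stands C8, which bears one hydrogen; next to it lies the carbon that carries the chlorophenyl group and a terminal methylene. C4 and C5 link C9 to C8. As drawn, C9-C4 and C5-C8 are double bonds and C4-C5 is a single bond.

Comparing the two sides, one bond breaks and one forms: H1-C1 is lost and H1-C8 is the new bond. C1-C9 and C4-C5 each rise to a double bond, and C9-C4 and C5-C8 each drop to a single bond. C1 becomes a terminal methylene, and C8 becomes a saturated carbon. The carbon with the chlorophenyl group takes part in none of these changes. The step drawn here, read from left to right, is a [1,5]-sigmatropic hydrogen shift.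

The saddle point and the minima on both sides were optimised at B3LYP-D3(BJ)/def2-SVP in the gas phase, and every other level here is a single point on those geometries. What does each other level do to the barrier? How high is the barrier at each?

For what follows, energies are given in electronic energy at B3LYP-D3(BJ)/def2-SVP in the gas phase, unless something else is named, and a barrier is counted from the reactant at its lowest located minimum. The dispersion term comes first. At B3LYP-D3(BJ)/def2-SVP, in electronic energy, the D3(BJ) dispersion term lowers the barrier, counted from the reactant at its lowest located minimum, by 1.9 kcal/mol. The next single point uses a second basis set, and it also carries no dispersion term. Here, going from B3LYP-D3(BJ)/def2-SVP to B3LYP/6-31G(d)//B3LYP-D3(BJ)/def2-SVP, in electronic energy in the gas phase, raises the barrier, counted from the reactant at its lowest located minimum, by 3.4 kcal/mol.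

Now the barriers themselves, in that order. For the passage of H1 from C1 to C8, the calculation gives a barrier of 37.8 kcal/mol in electronic energy above the reactant at its lowest located minimum at B3LYP-D3(BJ)/def2-SVP in the gas phase. With the dispersion term removed, the saddle point stands at a barrier of 39.8 kcal/mol in electronic energy above the reactant at its lowest located minimum at B3LYP/def2-SVP//B3LYP-D3(BJ)/def2-SVP in the gas phase. The single point with the second basis set comes to a barrier of 41.2 kcal/mol in electronic energy above the reactant at its lowest located minimum at B3LYP/6-31G(d)//B3LYP-D3(BJ)/def2-SVP in the gas phase.

What separates the product `C=C/C=C\CC(=C)c1ccc(Cl)cc1` from the reactant `C=C(/C=C\C=C/C)c1ccc(Cl)cc1`? The geometry's own level assigns the step a reaction energy of 4.5 kcal/mol in electronic energy between the separate, relaxed molecules of the two sides at B3LYP-D3(BJ)/def2-SVP in the gas phase. With the dispersion term removed, the step has a reaction energy of 4.4 kcal/mol in electronic energy between the separate, relaxed molecules of the two sides at B3LYP/def2-SVP//B3LYP-D3(BJ)/def2-SVP in the gas phase. The second basis set gives a reaction energy of 4.9 kcal/mol in electronic energy between the separate, relaxed molecules of the two sides at B3LYP/6-31G(d)//B3LYP-D3(BJ)/def2-SVP in the gas phase.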